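Which bonds have to be made and broken in the step `[CH:1]#[N+:4][CH2-:7].COC(=O)C[C:9]#[CH:2]>>COC(=O)C[C:9]1=[CH:2][CH2:7][N:4]=[CH:1]1`, and what margin belongs on its barrier?

The step drawn here, read from left to right, is a 1,3-dipolar cycloaddition of a nitrile ylide to an alkyne.

Two bonds have to be made, C1-C9 and C7-C2, and the product holds every atom of both molecules. In the ylide, C1 carries one hydrogen and is triply bonded to N4, which has the formal positive charge. N4 is also joined to C7, a methylene end with the formal negative charge. The alkyne is terminal: C2 carries one hydrogen and is triply bonded to C9, and C9 bears a methylene group attached to the carbonyl carbon of a methyl ester. C1 bonds to C9, the substituted alkyne carbon, and C7 bonds to C2, the alkyne carbon with the hydrogen. C9-C2 is a triple bond in the alkyne and a double bond in the product. C1 and N4 are joined by a double bond in the product, which has no formal charges. The product's five-membered ring contains C1, N4, C7, C2 and C9, with the ester side chain on C9.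

Nothing was optimised in a solvent model: the gas-phase geometries are kept, and the energy in such a model is computed on them as they are; barriers are heights above the separated molecules; every barrier here is an electronic energy at B3LYP-D3(BJ)/def2-SVP. In the gas phase this step's barrier is 5.2 kcal/mol; in a conductor-like polarizable continuum model of toluene it is 6.9 kcal/mol, and the shift is +1.7 kcal/mol. In the class as counted, 305 steps, eight of ten shifts lie from +0.6 kcal/mol to +1.4 kcal/mol, around a median of +1.0 kcal/mol; this step belongs to those counted and lies above that span. When a further step of the class is taken up, the barrier in the gas phase plus 1.0 kcal/mol serves as the estimate of the one in the conductor-like model of toluene, plus or minus 0.4 kcal/mol, the farthest that the span runs from its median; no error of a continuum model is in that margin, only the spread of the shift. Taking this step as the case, 5.2 kcal/mol plus 1.0 kcal/mol is 6.2 kcal/mol, beside 6.9 kcal/mol computed in the conductor-like model of toluene; the gap, 0.7 kcal/mol, lies outside the margin; with nothing added the gap would be 1.7 kcal/mol.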